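How far has each of the two new ring bonds come at the transition state of `FC(F)(F)[C:4]#[N+:7][O-:6].CCN(C)[C:1]#[N:5]>>CCN(C)[c:1]1[o:6][n:7][c:4](C(F)(F)F)[n:5]1`, and how much energy does the step demand?

The step drawn here, read from left to right, is a 1,3-dipolar cycloaddition of a nitrile oxide to a nitrile.

Partner A is `[O-:6][N+:7]#[C:4]C(F)(F)F`, which bears C4, O6 and N7, and partner B is `CCN(C)[C:1]#[N:5]`, which bears C1 and N5.

The drawn structures settle the bookkeeping. Two bonds form, C4-N5 and O6-C1, and they close a ring of five atoms: C1, O6, N7, C4 and N5. C4-N7 and N5-C1 are drawn as triple bonds in the reactants and stand as ring bonds in the product. C4 carries the trifluoromethyl group. C1 carries a nitrogen with an ethyl and a methyl group, so O6, the atom with the formal negative charge, has to reach the carbon bearing that amino group. Three questions are open. Does the path pass through an intermediate? Which new bond has made the greater progress at the saddle point? Which partner gives electrons?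

On the first question, the path runs in one stage. At the saddle point the reacting atoms form a ring of five atoms, with 1.94 Å for C4-N5 and 2.71 Å for O6-C1 at the transition state. The product end of the path has C4-N5 at 1.36 Å at the product end of the path and O6-C1 at 1.35 Å.

For the next question, bond orders are needed, and the charges are IAO charges and the bond orders are of Wiberg's kind, in the IAO basis, at B3LYP-D3(BJ)/def2-SVP. In these terms, C4-N5 has covered 28% of the way to its product bond order at the transition state, and O6-C1 has covered 10% of the way to its product bond order. Along the path O6-C1 lags behind C4-N5. As for the position of the saddle point on the path, the transition state is early.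

Electron flow comes next: partner B has given up 0.14 e of charge at the transition state, and partner A has taken up 0.14 e of charge at the transition state. Among the frontier orbitals, the gap from the HOMO of partner B to the LUMO of partner A at B3LYP-D3(BJ)/def2-SVP, 5.7 eV, is smaller than the gap from the HOMO of partner A to the LUMO of partner B at B3LYP-D3(BJ)/def2-SVP, 9.3 eV.

Now the energies, and what follows is enthalpy at ωB97M-V/def2-TZVP on geometries from B3LYP-D3(BJ)/def2-SVP in the gas phase wherever nothing else is named, with each barrier counted from the separated molecules. The calculation arrives at a barrier of 11.1 kcal/mol in enthalpy above the separated molecules at ωB97M-V/def2-TZVP//B3LYP-D3(BJ)/def2-SVP in the gas phase.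

What does it cost to bend each partner into shape? Here the electronic distortion energy of partner B at B3LYP-D3(BJ)/def2-SVP in the gas phase, 1.7 kcal/mol, is smaller than that of partner A, 18.1 kcal/mol. Once bent, the partners meet with an electronic interaction energy of -13.0 kcal/mol between the two distorted partners at the transition state at B3LYP-D3(BJ)/def2-SVP in the gas phase.

Where does the step end? The closed ring lies at a reaction energy of -71.5 kcal/mol in enthalpy between the separate, relaxed molecules of the two sides at ωB97M-V/def2-TZVP//B3LYP-D3(BJ)/def2-SVP in the gas phase.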